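The forecaster could see two drawn structures, the bonds marked as changing, and the method to be used; it could see no energy and no geometry. The starting material is `C=CN(C)NN=O`, and with its labels it reads `C=[CH:9][N:1](C)[NH:5][N:8]=[O:4]`. The vinyl carbon C9 hangs on N1, which also carries a methyl group. From N1 the chain runs through N5 and N8 to the nitroso oxygen O4. In the product `C=[CH:9][O:4]/[N:8]=[NH+:5]\[N-:1]C` the vinyl group sits on oxygen. C9-O4 forms and N1-C9 breaks, so the vinyl group moves from one end of the chain to the other. As drawn, the product carries a formal positive charge on N5 and a formal negative charge on N1.

The forecaster reasoned that a product with separated charges would cost energy to make. It thought the new carbon-oxygen bond would repay only part of that cost. From this it expected a transition state shifted toward the product side. The forecaster pictured C9 bridging both heteroatoms there, and it expected the new bond to be fairly advanced while the old bond would be well extended. In the forecaster's view the vinyl group would help somewhat as a migrating group. It argued that the carbon would have to distort to reach two heteroatoms at a time. Breaking a strong nitrogen-carbon bond while creating charges should, the forecaster concluded, make the climb a hard one.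

Now the optimised structures, geometry to begin with. At the start of the path the bond to be given up shows an N1-C9 distance of 1.40 Å at the reactant end of the path. At the saddle point the calculation finds an N1-C9 distance of 1.87 Å at the transition state. On this bond, the forecast of 2.08 Å for N1-C9 is 0.21 Å longer than the calculated value. The other contact of the migrating carbon comes out as a C9-O4 distance of 1.52 Å, to be set beside a C9-O4 distance of 1.36 Å at the product end of the path. The blind forecast of 1.95 Å for C9-O4 at the transition state is 0.43 Å longer than the calculated value. The stationary point has a single imaginary frequency of 461i cm-1, and within that motion N1-C9 makes up 86% of the stretching of the two forming and breaking bonds in the imaginary mode.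

Lengths are one way to see how things stand at the saddle point; bond orders are another. For what follows, the bond orders are of Wiberg's kind, in the IAO basis and the charges are IAO charges, at B3LYP-D3(BJ)/def2-SVP. The computed picture has C9-O4 with a bond order of 0.79 at the transition state and N1-C9 with a bond order of 0.49. Counted as progress, C9-O4 has covered 76% of the way to its product bond order, while N1-C9 has covered 56% of the way to its product bond order. Over both bonds, the two forming and breaking bonds have made 66% of their change in bond order on average. The backbone takes part as well, with N1-N5 with a bond order of 1.13 and N8-O4 with a bond order of 1.20. The nitrogen that gives up the vinyl group goes from N1 with a charge of -0.10 e at the reactant end of the path to N1 with a charge of -0.30 e at the transition state. As to where the saddle point lies, the blind forecast that the transition state would be late holds: this is a late transition state.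

That leaves the energies, and a word on how they are counted: energies are given in electronic energy at ωB97M-V/def2-TZVP//B3LYP-D3(BJ)/def2-SVP in the gas phase, unless something else is named, and a barrier is counted from the minimum at the reactant end of the path. Between the two ends the computed profile shows a 27.5 kcal/mol reaction energy in electronic energy between the minima at the two ends of the path at ωB97M-V/def2-TZVP//B3LYP-D3(BJ)/def2-SVP in the gas phase. The climb to the saddle point comes out as a barrier of 63.0 kcal/mol in electronic energy above the minimum at the reactant end of the path at ωB97M-V/def2-TZVP//B3LYP-D3(BJ)/def2-SVP in the gas phase. Concerning that height, the blind forecast of 39.0 kcal/mol for the barrier in electronic energy above the minimum at the reactant end of the path at ωB97M-V/def2-TZVP//B3LYP-D3(BJ)/def2-SVP in the gas phase lies 24.0 kcal/mol under the calculated value.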